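Take nothing on trust but the structures. In `C[C:8](O)=[O:5].C[CH:6](C)[CH3:1]>>C[C:6](C)=[CH2:1].C[CH:8](O)[OH:5]`, C8 carries a methyl group and a hydroxyl group beside its double bond to O5, while C6 carries two methyl groups, H6 and C1, and C1 is itself a methyl group holding H1.

What has to change? Comparing the two sides, C6-H6 breaks and H6-C8 forms. Likewise C1-H1 breaks and H1-O5 forms. C6-C1 rises to a double bond, and C8-O5 drops to a single bond. So both hydrogens leave the pair C6 and C1 and end on C8 and O5.

What does the calculation have for this step? It has a saddle point at which the reacting atoms form a ring of six atoms. That saddle point and the minima on both sides were optimised at B3LYP-D3(BJ)/def2-SVP, and every other level named below is a single point on those geometries.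

Two things remain open. How high is the barrier? And how far do the barrier and the reaction energy differ from level to level?

What follows is electronic energy at B3LYP-D3(BJ)/def2-SVP in the gas phase wherever nothing else is named, with each barrier counted from the separated molecules. The calculation gives a barrier of 55.4 kcal/mol in electronic energy above the separated molecules at B3LYP-D3(BJ)/def2-SVP in the gas phase. For the whole step, next comes a reaction energy of 31.3 kcal/mol in electronic energy between the separate, relaxed molecules of the two sides at B3LYP-D3(BJ)/def2-SVP in the gas phase.

A sceptic asks what is inside that barrier. What does the dispersion term contribute? At B3LYP-D3(BJ)/def2-SVP, in electronic energy, the D3(BJ) dispersion term lowers the barrier, counted from the separated molecules, by 5.8 kcal/mol. What stands once that term is left out? The answer is a barrier of 61.2 kcal/mol in electronic energy above the separated molecules at B3LYP/def2-SVP//B3LYP-D3(BJ)/def2-SVP in the gas phase. For the whole step, the same treatment has a reaction energy of 31.1 kcal/mol in electronic energy between the separate, relaxed molecules of the two sides at B3LYP/def2-SVP//B3LYP-D3(BJ)/def2-SVP in the gas phase.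

Now for a level that differs in both functional and basis set. What does it make of the same structures? Its barrier comes out as a barrier of 61.9 kcal/mol in electronic energy above the separated molecules at M06-2X/def2-TZVP//B3LYP-D3(BJ)/def2-SVP in the gas phase. For the whole step there is a reaction energy of 26.9 kcal/mol in electronic energy between the separate, relaxed molecules of the two sides at M06-2X/def2-TZVP//B3LYP-D3(BJ)/def2-SVP in the gas phase. How wide is the gap to the starting level? Set against B3LYP-D3(BJ)/def2-SVP, M06-2X/def2-TZVP//B3LYP-D3(BJ)/def2-SVP raises the barrier, counted from the separated molecules, by 6.5 kcal/mol, both in electronic energy in the gas phase.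

One further level uses that basis set with another functional. What are its numbers? Its barrier comes out as a barrier of 62.9 kcal/mol in electronic energy above the separated molecules at ωB97M-V/def2-TZVP//B3LYP-D3(BJ)/def2-SVP in the gas phase. For the whole step there is a reaction energy of 28.8 kcal/mol in electronic energy between the separate, relaxed molecules of the two sides at ωB97M-V/def2-TZVP//B3LYP-D3(BJ)/def2-SVP in the gas phase. And the gap to the starting level? Set against B3LYP-D3(BJ)/def2-SVP, ωB97M-V/def2-TZVP//B3LYP-D3(BJ)/def2-SVP raises the barrier, counted from the separated molecules, by 7.5 kcal/mol, both in electronic energy in the gas phase.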